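Which bonds are new and which change order in the step `[cH:1]1[cH:8][n:5][n:3][cH:2][n:4]1.CO/[CH:6]=[CH:10]/C>>CO[C@H:6]1[C@@H:2]2[N:3]=[N:5][C@@H:8]([CH:1]=[N:4]2)[C@@H:10]1C`, and where does this step stand in its class?

On the azine `[cH:1]1[cH:8][n:5][n:3][cH:2][n:4]1`, a triazine, C2 carries one hydrogen and sits between N3 and N4, while C8 carries one hydrogen and sits between N5 and C1. On the alkene `C/[CH:10]=[CH:6]/OC`, C6 carries a methoxy group and one hydrogen, C10 carries a methyl group and one hydrogen, and the methoxy and methyl groups stand trans across the double bond as drawn. The step drawn here, read from left to right, is a Diels-Alder reaction of an azine with an alkene.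

Two bonds form: C2-C6, from the ring carbon between two nitrogens to the methoxy-bearing carbon, and C8-C10, from the ring carbon beside N5 to the methyl-bearing carbon. No bond is gone outright. C10-C6 drops to a single bond. In the former ring, C8-N5, N3-C2, C1-C8 and C2-N4 each drop to a single bond, N5-N3 rises to a double bond, and C1-N4 rises to a double bond. The product `CO[C@H:6]1[C@H:2]2[N:4]=[CH:1][C@H:8]([N:5]=[N:3]2)[C@@H:10]1C` is a bicycle with C2 and C8 as bridgeheads, linked by three bridges of two atoms each: N3 and N5, N4 and C1, C6 and C10. C2, C6, C8 and C10 are each drawn with a defined configuration.

The comparison is of electronic energies in the gas phase; a reaction energy is the difference between the separate, relaxed molecules of the two sides; one set of geometries, optimised at B3LYP-D3(BJ)/def2-SVP, serves both levels. The reaction energy of this step is -12.1 kcal/mol at M06-2X/def2-TZVP, -15.3 kcal/mol at ωB97M-V/def2-TZVP; the shift is -3.2 kcal/mol. For this class (586 counted steps), the same change of level shifts the reaction energy by -3.1 kcal/mol in the median, by -3.7 kcal/mol to -2.6 kcal/mol in eight of ten; this step is among those counted and lies inside that span. As to a further step of the class, take 3.1 kcal/mol off the value at M06-2X/def2-TZVP, and the result estimates its reaction energy at ωB97M-V/def2-TZVP, usually to within 0.6 kcal/mol, as far as that span reaches from the median; that margin is on the change of level alone. For this step the rule yields -12.1 kcal/mol less 3.1 kcal/mol, that is -15.2 kcal/mol; the calculation at ωB97M-V/def2-TZVP has -15.3 kcal/mol, 0.1 kcal/mol away, inside the margin.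

How often such an estimate holds was counted on some computed cases of the class; for further cases it may hold less often.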